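`C/[N:9]=[CH:1]/[O:4][c:5]1ccc(-c2ccc(Br)cc2)cn1`

C1 carries a hydrogen and stands between O4 and N9. N9 bears a methyl group and is doubly bonded to C1. O4 joins C1 to C5, a carbon of a pyridine ring that sits next to the ring nitrogen, and a bromophenyl group stands on the ring carbon across from C5. The step as drawn is `C/[N:9]=[CH:1]/[O:4][c:5]1ccc(-c2ccc(Br)cc2)cn1>>C[N:9]([CH:1]=[O:4])[c:5]1ccc(-c2ccc(Br)cc2)cn1`. The step drawn here, read from left to right, is a Chapman rearrangement. In it the C5-N9 bond forms and the C5-O4 bond breaks, so the pyridine ring passes from O4 to N9. The O4-C1 bond rises to a double bond and the C1-N9 bond drops to a single bond.

What might the ring do for this shift? The forecaster pictured N9 attacking C5 while C5-O4 gave way. It reasoned that negative charge on the ring would spread onto the ring nitrogen next to C5, and it argued that this would make C5 a good acceptor. It expected the barrier to lie below what a plain phenyl ring would face.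

What course should the bonds take? The forecaster expected C5-N9 to develop ahead of the rupture of C5-O4. The forecaster reasoned that the tight arrangement of N9, C1, O4 and C5 could not hold a stable adduct, so it expected a single stage and one transition state. It reasoned that the large driving force would pull the transition state toward the reactant side, but it judged that the tight arrangement and the demands of the addition would keep it near the middle.

The path itself comes next. Unless the sentence names something else, read every energy as electronic energy at B3LYP-D3(BJ)/def2-SVP in the gas phase and every barrier as measured from the minimum at the reactant end of the path. The bond orders are of Wiberg's kind, in the IAO basis and the charges are IAO charges. The atoms to watch are C5, N9 and O4, and at 25% of the stretch of the path in which the bonds change, the electronic energy at B3LYP-D3(BJ)/def2-SVP in the gas phase is 35.6 kcal/mol above the minimum at the reactant end of the path, with C5-N9 at 1.93 Å (bond order 0.33), C5-O4 at 1.60 Å (0.70).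

Where does the transition state lie? 34% of the stretch of the path in which the bonds change lies before the transition state. The blind forecast that the transition state would be central holds: at the transition state the two forming and breaking bonds stand, on average, at 44% of their change in bond order; under 40% counts as early and over 60% as late, so it is central; the per cent of the stretch measures something else, the place on the way.

How high is the transition state? The calculation finds a barrier that comes to 39.8 kcal/mol in electronic energy above the minimum at the reactant end of the path at ωB97M-V/def2-TZVP//B3LYP-D3(BJ)/def2-SVP in the gas phase. Beside it stands a barrier that comes to 38.3 kcal/mol in electronic energy above the minimum at the reactant end of the path at B3LYP-D3(BJ)/def2-SVP in the gas phase. The blind forecast of 32.0 kcal/mol for the barrier in electronic energy above the minimum at the reactant end of the path at B3LYP-D3(BJ)/def2-SVP in the gas phase lies 6.3 kcal/mol under the calculated value.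

Do C5-N9 and C5-O4 change together or one after the other? The blind forecast that C5-N9 would change before C5-O4 along the path does not hold: along the path C5-N9 and C5-O4 change together. C5-N9 is half changed at 37% of the stretch of the path in which the bonds change, and C5-O4 is half changed at 38% of that stretch. On the overall course, the blind forecast that the path would run in one stage holds: along the path the bonds change in one stage.

Then the bond to look at is C5-O4, and at 99% of the stretch of the path in which the bonds change, the electronic energy at B3LYP-D3(BJ)/def2-SVP in the gas phase is 12.4 kcal/mol below the minimum at the reactant end of the path, with C5-N9 at 1.43 Å (bond order 0.96), C5-O4 at 2.56 Å (0.01). From the point at 99% of that stretch the energy has 12.8 kcal/mol yet to fall to the minimum at the product end of the path. The whole step has a -25.2 kcal/mol reaction energy in electronic energy between the minima at the two ends of the path at B3LYP-D3(BJ)/def2-SVP in the gas phase.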